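Take the structures as drawn, and start with what sits on the reacting atoms: `C[SiH:5](C)[C:4](c1c(F)c(F)c(F)c(F)c1F)=[O:6]>>C[SiH:5](C)[O:6][C:4]c1c(F)c(F)c(F)c(F)c1F`. The step drawn here, read from left to right, is a 1,2-shift of silicon from carbon to oxygen in an acylsilane. What do you find on the silicon, Si5? Two methyl groups, one hydrogen and a bond to C4. And what sits on C4? Three partners are drawn there: Si5, O6 through a double bond, and a pentafluorophenyl ring. That ring is a six-membered carbon ring in which one ring carbon holds C4 and each of the other five holds a fluorine atom. You can see, then, that both ring carbons flanking the attachment point carry fluorine. O6 is bonded to C4 alone, as the oxygen of the carbonyl group. Which bonds have to change as you go from left to right? The Si5-C4 bond breaks. Si5-O6 forms as a new bond. C4-O6 drops to a single bond. What is new in the product? Si5 now bears O6 in the place of C4, and O6 bridges the silicon and the carbon. C4 is left with two bonds, one to O6 and one to the ring, and it carries no hydrogen. Neither structure has a formal charge drawn on any atom. Geometries from B3LYP-D3(BJ)/def2-SVP; on them electronic energies in the gas phase, barriers from the reactant at its lowest located minimum. +1.6 kcal/mol: by so much this step's barrier moves from B3LYP/def2-SVP, 35.2 kcal/mol, to B3LYP-D3(BJ)/def2-SVP, 36.8 kcal/mol. Among the 87 steps of its class computed alike the median move is +1.4 kcal/mol; between +0.6 kcal/mol and +2.0 kcal/mol lie eight of ten: this step lies inside that span. For a next step of this class computed alike, add the class's median to its barrier at B3LYP/def2-SVP and allow 0.8 kcal/mol either way for the barrier at B3LYP-D3(BJ)/def2-SVP: eight of ten or more of the counted steps lay inside. If nothing is added, this step's barrier at B3LYP/def2-SVP is 1.6 kcal/mol off the one at B3LYP-D3(BJ)/def2-SVP; the sum with the median, 36.6 kcal/mol, is 0.2 kcal/mol off, within the allowance. This step is not among the 87 steps counted.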